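`[H]/N=[C:6](/[O:7][CH:1](C)C)[NH:3]O`

Drawing first: an isopropyl group sits on O7, with C1 as its methine carbon carrying two methyl groups and one hydrogen. O7 leads on to C6, which also bears N3 and a doubly bonded imine nitrogen with its hydrogen, and N3 carries one hydrogen and a hydroxyl group. The reaction as drawn: `[H]/N=[C:6](/[O:7][CH:1](C)C)[NH:3]O>>C[CH:1](C)[NH:3]O.N=[C:6]=[O:7]`. What changes in this step is this: a carbon-nitrogen bond forms, a carbon-nitrogen bond breaks, a carbon-oxygen bond breaks and a carbon-oxygen single bond becomes a double bond; the class of this step holds steps that start from one molecule, taken from two public data sets and computed anew, that share one pattern of such changes with it. For the class it counts which bonds change and which of them share an atom, nothing else in the molecule; no member has more than 10 non-hydrogen atoms. The reactant is one neutral molecule, an isourea, with the isopropyl group on its oxygen and the hydroxyl group on one of its two nitrogens. Two molecules come out of this single step. C1-O7 breaks, which takes the isopropyl group off the oxygen. N3-C6 breaks, which parts the carbon of the isourea from the nitrogen that holds the hydroxyl group. C1-N3 forms, and C6-O7 rises to a double bond. At the saddle point C1, N3, C6 and O7 form a ring of four atoms. New in the products: N3 now bears C1 in place of C6, which makes the first product an isopropyl hydroxylamine, and C6 now has two double bonds, one to O7 and one to the imine nitrogen, which makes the second product isocyanic acid. Geometries from B3LYP-D3(BJ)/def2-SVP; on them electronic energies in the gas phase, barriers from the minimum at the reactant end of the path. Between B3LYP/def2-SVP and B3LYP-D3(BJ)/def2-SVP this step's barrier moves by -2.0 kcal/mol: from 66.7 kcal/mol to 64.7 kcal/mol. Eight of ten of the 128 steps of its class computed alike show a move between -2.0 kcal/mol and -0.4 kcal/mol, with a median of -0.9 kcal/mol: this step lies at the lower edge of that span. The class's median move, -0.9 kcal/mol, is smaller than the allowance, so it is the allowance that counts; the barrier at B3LYP-D3(BJ)/def2-SVP of a next step computed alike is estimated by its barrier at B3LYP/def2-SVP with the class's median added, give or take 1.1 kcal/mol: the sum lay that near in eight of ten or more of the steps counted. Taken as it is, this step's barrier at B3LYP/def2-SVP misses the one at B3LYP-D3(BJ)/def2-SVP by 2.0 kcal/mol; the class's median added gives a sum of 65.8 kcal/mol, 1.1 kcal/mol away: within the allowance. This step belongs to the 128 steps counted.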